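`[CH:5]#[N+:1][NH-:3].COC(=O)[CH:9]=[CH2:2]`

Five atoms make up the ring in which everything happens: C5, N1 and N3 from `[CH:5]#[N+:1][NH-:3]`, C2 and C9 from `COC(=O)[CH:9]=[CH2:2]`. The three-atom partner carries a formal positive charge on N1 and a formal negative charge on N3. The alkene partner carries its ester group on C9, while C2 is a plain methylene end. In the drawn product `COC(=O)[C@@H:9]1[NH:3][N:1]=[CH:5][CH2:2]1` there are two new bonds: C5-C2 forms, and N3-C9 forms. The triple bond C5-N1 is drawn as a double bond afterwards, and C2-C9 drops to a single bond. The whole change reads `[CH:5]#[N+:1][NH-:3].COC(=O)[CH:9]=[CH2:2]>>COC(=O)[C@@H:9]1[NH:3][N:1]=[CH:5][CH2:2]1`, and the saddle point holds the alkene partner in its s-cis shape.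

How high is the barrier of this step? Before any figure is worth hearing, a sceptic has to know what kind of energy it is, by which method, in which medium, and from where the climb is counted. Here energies are given in electronic energy at ωB97M-V/def2-TZVP//B3LYP-D3(BJ)/def2-SVP in the gas phase, unless something else is named, and a barrier is counted from the separated molecules. With that settled, the saddle point has a barrier in electronic energy above the separated molecules at ωB97M-V/def2-TZVP//B3LYP-D3(BJ)/def2-SVP in the gas phase that comes to 3.0 kcal/mol.

Is that the only honest figure? Two molecules that meet can settle into a complex on the way to the saddle point, and the climb can be counted from there as well. From that starting point the calculation finds a barrier in electronic energy above the complex of the two partners at ωB97M-V/def2-TZVP//B3LYP-D3(BJ)/def2-SVP in the gas phase that comes to 7.4 kcal/mol. How far apart do the two starting points lie at the level that supplied the geometries? There, counted from the complex of the two partners the barrier in electronic energy at B3LYP-D3(BJ)/def2-SVP in the gas phase is 6.9 kcal/mol higher than counted from the separated molecules. Keep basis-set superposition in mind: with a double-zeta basis, partners that sit close use each other's basis functions, so the complex and the saddle point both come out a few kcal/mol too low relative to the separated molecules.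

What happens to the figure when the geometries stay fixed and only the method changes? Side by side, keeping the structures of the saddle point and of the minima on both sides as B3LYP-D3(BJ)/def2-SVP gave them, the barrier in electronic energy above the separated molecules in the gas phase is -0.3 kcal/mol at B3LYP-D3(BJ)/def2-SVP, 4.7 kcal/mol at B3LYP/6-31G(d), 3.8 kcal/mol at M06-2X/def2-TZVP, -1.0 kcal/mol at PBE0-D3(BJ)/def2-SVP and 3.0 kcal/mol at ωB97M-V/def2-TZVP. Each of these can also be stated as a shift against the level of the geometries. For one of them, set against B3LYP-D3(BJ)/def2-SVP, B3LYP/6-31G(d)//B3LYP-D3(BJ)/def2-SVP raises the barrier, counted from the separated molecules, by 4.9 kcal/mol, both in electronic energy in the gas phase. For another, set against B3LYP-D3(BJ)/def2-SVP, M06-2X/def2-TZVP//B3LYP-D3(BJ)/def2-SVP raises the barrier, counted from the separated molecules, by 4.0 kcal/mol, both in electronic energy in the gas phase. For the remaining double-zeta method, set against B3LYP-D3(BJ)/def2-SVP, PBE0-D3(BJ)/def2-SVP//B3LYP-D3(BJ)/def2-SVP moves the barrier, counted from the separated molecules, by 0.8 kcal/mol, which counts as about the same, both in electronic energy in the gas phase.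

What does a surrounding medium do to the same saddle point? Two solvents and two continuum models are available, so four answers have to be heard. For the polar solvent, going from the gas phase to a conductor-like polarizable continuum model of acetonitrile at B3LYP-D3(BJ)/def2-SVP, in electronic energy, moves the barrier, counted from the separated molecules, by 0.9 kcal/mol, which counts as about the same. With the other model of that solvent, going from the gas phase to the SMD (solvation model based on density) continuum model of acetonitrile at B3LYP-D3(BJ)/def2-SVP, in electronic energy, moves the barrier, counted from the separated molecules, by 0.0 kcal/mol, which counts as about the same. Turning to the aromatic solvent, going from the gas phase to a conductor-like polarizable continuum model of toluene at B3LYP-D3(BJ)/def2-SVP, in electronic energy, moves the barrier, counted from the separated molecules, by 0.5 kcal/mol, which counts as about the same. Finally, going from the gas phase to the SMD (solvation model based on density) continuum model of toluene at B3LYP-D3(BJ)/def2-SVP, in electronic energy, moves the barrier, counted from the separated molecules, by 0.4 kcal/mol, which counts as about the same.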